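What the forecaster could see: the structures, the bonds that change, the level, the medium and the question. What it could not see: any number from the calculation. The step as drawn is `N#CC/[C:5](=[CH:7]\CCC[CH:9]=[CH2:8])[CH:6]=[CH2:1]>>N#CC[C:5]1=[CH:6][CH2:1][CH2:8][C@@H:9]2CCC[C@H:7]21`. The step drawn here, read from left to right, is an intramolecular Diels-Alder reaction.

Reading the drawing first. C7-C5 and C6-C1 are the two double bonds of the diene, joined through C5-C6, and C5 carries the cyanomethyl group. C9-C8 is the terminal double bond, and three methylene groups tie C9 to C7. C7-C9 and C1-C8 are the two new bonds. C5-C6 rises to a double bond, while C7-C5, C6-C1 and C9-C8 each drop to a single bond. The product is drawn with a five-membered ring fused to a six-membered ring. This path has the trans ring fusion.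

The forecaster reasoned that neither partner would be strongly activated. It expected the cyanomethyl group to withdraw only weakly, and it thought the tether would do the main work of bringing the reacting ends together. The forecaster judged that a trans fusion would be awkward for a three-carbon tether. The barrier was expected to sit slightly above that of a relaxed cis-fused path. The forecaster argued that the tether would hold C7 and C9 close, so C7-C9 should be the more advanced bond. It expected C1-C8 to lag, since its two terminal carbons could splay apart. The forecaster pictured a partly flattened diene at the saddle point and judged the position to be central.

Now the calculation, which locates a saddle point with a single imaginary frequency of 494i cm-1. Energies next: unless something else is named, barriers are counted from the reactant at its lowest located minimum and given in free energy (low modes after Grimme, 1 M), in the gas phase, at PBE0-D3(BJ)/def2-TZVP//B3LYP-D3(BJ)/def2-SVP. The climb to that saddle point comes out as a 24.3 kcal/mol barrier above the reactant at its lowest located minimum, in free energy (low modes after Grimme, 1 M) at PBE0-D3(BJ)/def2-TZVP//B3LYP-D3(BJ)/def2-SVP in the gas phase. The blind forecast of 30.5 kcal/mol for the barrier in free energy (low modes after Grimme, 1 M) above the reactant at its lowest located minimum at PBE0-D3(BJ)/def2-TZVP//B3LYP-D3(BJ)/def2-SVP in the gas phase was 6.2 kcal/mol too high. For the step as a whole, the computed figure is a -34.3 kcal/mol reaction energy between the reactant and the product, each at its lowest located minimum, in free energy (low modes after Grimme, 1 M) at PBE0-D3(BJ)/def2-TZVP//B3LYP-D3(BJ)/def2-SVP in the gas phase.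

On to the geometry. The optimised structure has C7-C9 at 2.23 Å at the transition state, and the path ends with C7-C9 at 1.53 Å at the product end of the path. The blind forecast of 2.15 Å for C7-C9 at the transition state was 0.08 Å too short, which counts as a hit. The second ring closure has C1-C8 at 2.25 Å, and the path ends with C1-C8 at 1.54 Å at the product end of the path. The blind forecast of 2.35 Å for C1-C8 at the transition state was 0.10 Å too long, which counts as a hit. Back in the imaginary mode, C7-C9 makes up 42% of the stretching of the two forming bonds in the imaginary mode, and C1-C8 makes up 58% of the stretching of the two forming bonds in the imaginary mode.

Electrons now. The bond orders are of Wiberg's kind, in the IAO basis and the charges are IAO charges, at B3LYP-D3(BJ)/def2-SVP. The two forming bonds show C7-C9 with a bond order of 0.34 at the transition state and C1-C8 with a bond order of 0.38. Within the diene the calculation has C7-C5 with a bond order of 1.46, C5-C6 with a bond order of 1.35 and C6-C1 with a bond order of 1.52. The terminal double bond stands as C9-C8 with a bond order of 1.52.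

The charges on the terminal carbons deserve one line each. C1 has -0.28 e on C1 at the reactant end of the path and -0.26 e on C1 at the transition state. C8 has -0.31 e on C8 at the reactant end of the path and -0.28 e on C8 at the transition state.

Last question: what does the path look like? The path runs in one stage, and along the path C1-C8 and C7-C9 change together. The saddle point has a synchronicity of 0.96 at the transition state. C7-C9 stands at 35% of its change in bond order at the transition state, and C1-C8 stands at 37% of its change in bond order. The two forming bonds have made 36% of their change in bond order on average. The blind forecast that the transition state would be central does not hold: this is an early transition state.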